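A: The reaction as drawn is `C[N:6]([C:1]#N)[C@H:2](C)[N:7](C)N>>C/[N:6]=[CH:2]/C.C[N:7](N)[C:1]#N`. The forecaster thought at once of the cyano group passing from N6 to N7. It pictured C2 letting go of N7 and closing up to N6 in the same motion.

B: What can be read off the drawing itself?

A: C2 carries a methyl group, N6 and N7. Besides its methyl group, N6 bears the cyano carbon C1. N7 bears a methyl group and an amino group. N7-C1 forms, N6-C1 and C2-N7 break, and C2-N6 rises to a double bond. The reacting atoms N6, C2, N7 and C1 form a ring of four atoms at the transition state.

B: What did that ring suggest about the height of the climb?

A: The forecaster reasoned that a four-centre arrangement would overlap poorly and would carry an intrinsic penalty. It argued that cleaving the strong bond from N6 to the nitrile carbon would add to that cost.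

B: Was anything thought to help?

A: The forecaster judged that the amino group next to N7 would make its lone pair unusually nucleophilic. It expected that lone pair to attack C1. The cyano group was mistakenly thought to make N6 a reasonable leaving group from C1, but C1 is the cyano carbon itself, so that group cannot stabilise N6 once it leaves. The forecaster expected the lone pair freed on N6 to arrive just in time for the double bond to C2. The forecaster concluded that all this should soften the barrier and should leave the four-centre penalty in place.

B: And its picture of the saddle point?

A: The forecaster pictured the cyano group bridged between the two nitrogens. It expected N6-C1 and N7-C1 to be long and alike in length. It reasoned that N7-C1 should be slightly the shorter because the attack by N7 would lead. The forecaster expected C2-N7 to be largely broken and the new double bond to be partly formed. That should place the transition state centrally on the path.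

B: Now the calculation. On what footing do its energies stand?

A: Here the level is ωB97M-V/def2-TZVP//B3LYP-D3(BJ)/def2-SVP in the gas phase and the energies are given in electronic energy, unless something else is named; a barrier is counted from the minimum at the reactant end of the path.

B: How do the two ends of the path compare?

A: The step carries a reaction energy in electronic energy between the minima at the two ends of the path at ωB97M-V/def2-TZVP//B3LYP-D3(BJ)/def2-SVP in the gas phase that comes to 9.6 kcal/mol.

B: And the climb between them?

A: For the passage of the cyano group the calculation gives a barrier of 66.3 kcal/mol in electronic energy above the minimum at the reactant end of the path at ωB97M-V/def2-TZVP//B3LYP-D3(BJ)/def2-SVP in the gas phase. The blind forecast of 36.0 kcal/mol for the barrier in electronic energy above the minimum at the reactant end of the path at ωB97M-V/def2-TZVP//B3LYP-D3(BJ)/def2-SVP in the gas phase came out 30.3 kcal/mol too low.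

B: Take the two bonds at C1, the new one to begin with.

A: The path has an N7-C1 distance of 1.33 Å at the product end of the path and an N7-C1 distance of 1.52 Å at the transition state. The forecast of 1.80 Å for N7-C1 came out 0.28 Å too long.

B: And the bond that C1 leaves?

A: Here the optimised structures give an N6-C1 distance of 1.33 Å at the reactant end of the path and an N6-C1 distance of 1.62 Å at the transition state. The forecast of 1.85 Å for N6-C1 came out 0.23 Å too long. N6-C1 at the transition state, 1.62 Å, is longer than N7-C1, 1.52 Å.

B: What of the other bond that breaks, at C2?

A: The path carries a C2-N7 distance of 1.44 Å at the reactant end of the path and a C2-N7 distance of 2.06 Å at the transition state. N6-C1 at the transition state, 1.62 Å, is shorter than C2-N7, 2.06 Å.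

B: How far has each bond come at the saddle point?

A: Charges are IAO charges and bond orders are Wiberg bond orders in the IAO basis, at B3LYP-D3(BJ)/def2-SVP. The saddle point carries an N7-C1 bond order of 0.82 at the transition state, an N6-C1 bond order of 0.66 and a C2-N7 bond order of 0.40. Beside them stands a C2-N6 bond order of 1.31. N7-C1 has covered 68% of the way to its product bond order; N6-C1 has covered 45% of the way to its product bond order; C2-N7 has covered 61% of the way to its product bond order. On average the three forming and breaking bonds stand at 58% of their change in bond order.

B: What is the shape of the path, and where on it stands the saddle point?

A: The path runs in one stage, and the calculation reports a synchronicity of 0.89 at the transition state. The blind forecast that the transition state would be central holds: the transition state is central.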